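How many ways can `F[C:5]([CH:7]=[CH2:9])=[CH2:4]` and `CC[CH:2]=[S:3]` join into one ring, and what barrier does each way have?

The ring of atoms in which the bonds change has six members: C4, C5, C7 and C9 from the diene, C2 and S3 from the other molecule. Fluorine sits on C5 and the ethyl group on C2. One way of closing this ring runs `F[C:5]([CH:7]=[CH2:9])=[CH2:4].CC[CH:2]=[S:3]>>CC[C@@H:2]1[CH2:4][C:5](F)=[CH:7][CH2:9][S:3]1`. There C4-C2 and C9-S3 form. C2-S3 drops to a single bond, C5-C7 rises to a double bond, and C4-C5 and C7-C9 drop to single bonds.

The other way swaps the partners of C2 and S3: `F[C:5]([CH:7]=[CH2:9])=[CH2:4].CC[CH:2]=[S:3]>>CC[C@@H:2]1[CH2:9][CH:7]=[C:5](F)[CH2:4][S:3]1`. Now C9-C2 and C4-S3 form. C7-C5 rises to a double bond, while C9-C7, C5-C4 and C2-S3 drop to single bonds.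

Read the two outcomes off the drawings. The ring `CC[C@@H:2]1[CH2:4][C:5](F)=[CH:7][CH2:9][S:3]1` has sulfur bonded to C9, with C7 between C9 and the fluorine-bearing C5. The ring `CC[C@@H:2]1[CH2:9][CH:7]=[C:5](F)[CH2:4][S:3]1` has sulfur bonded to C4, and C4 is bonded directly to C5. These two orientations go by the names sulfur opposite inner substituent and sulfur near inner substituent. Each comes in an exo and an endo form, which gives four paths from one pair of molecules.

Three questions are open. How far have the two new bonds come at each transition state? What barrier does each path have? And how evenly do the two new bonds form on each path?

One word on terms before we go on: by bond order is meant the Wiberg bond order in the IAO basis, at B3LYP-D3(BJ)/def2-SVP.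

Start with the exo sulfur opposite inner substituent path. The optimised structure has lengths of 2.29 Å for C4-C2 and 2.56 Å for C9-S3 at the transition state of the exo sulfur opposite inner substituent path, and the two forming bonds have made 30% of their change in bond order on average. Now turn to the endo sulfur near inner substituent path. The calculation finds lengths of 2.25 Å for C9-C2 and 2.59 Å for C4-S3 at the transition state of the endo sulfur near inner substituent path, and the two forming bonds have made 32% of their change in bond order on average. The endo sulfur opposite inner substituent path comes next, with lengths of 2.24 Å for C4-C2 and 2.65 Å for C9-S3 at the transition state of the endo sulfur opposite inner substituent path, and the two forming bonds have made 29% of their change in bond order on average. That leaves the exo sulfur near inner substituent path, with lengths of 2.29 Å for C9-C2 and 2.51 Å for C4-S3 at the transition state of the exo sulfur near inner substituent path, and the two forming bonds have made 31% of their change in bond order on average.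

Now the energies, and the convention for them comes along: the setting, unless another is named: electronic energy, ωB97M-V/def2-TZVP//B3LYP-D3(BJ)/def2-SVP, the gas phase, with a barrier measured from the separated molecules. In the calculation each path has its barrier, and in rising order of the barrier in electronic energy above the separated molecules at ωB97M-V/def2-TZVP//B3LYP-D3(BJ)/def2-SVP in the gas phase: the endo sulfur opposite inner substituent path, 9.9 kcal/mol, and the exo sulfur opposite inner substituent path, 10.8 kcal/mol, about the same; the endo sulfur near inner substituent path, 12.0 kcal/mol, and the exo sulfur near inner substituent path, 12.3 kcal/mol, about the same.

The two paths with sulfur opposite deserve a closer look. The barrier in electronic energy above the separated molecules at ωB97M-V/def2-TZVP//B3LYP-D3(BJ)/def2-SVP in the gas phase of the exo sulfur opposite inner substituent path and that of the endo sulfur opposite inner substituent path lie 0.9 kcal/mol apart, which counts as about the same. The endo sulfur opposite inner substituent path and the exo sulfur opposite inner substituent path lie too close to name a winner.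

Two further gaps complete the comparison. The barrier in electronic energy above the separated molecules at ωB97M-V/def2-TZVP//B3LYP-D3(BJ)/def2-SVP in the gas phase of the endo sulfur near inner substituent path lies 2.1 kcal/mol above that of the endo sulfur opposite inner substituent path. The barrier in electronic energy above the separated molecules at ωB97M-V/def2-TZVP//B3LYP-D3(BJ)/def2-SVP in the gas phase of the exo sulfur near inner substituent path lies 2.4 kcal/mol above that of the endo sulfur opposite inner substituent path.

What energy does each finished ring come to? One path shows a reaction energy of -44.1 kcal/mol in electronic energy between the separate, relaxed molecules of the two sides at ωB97M-V/def2-TZVP//B3LYP-D3(BJ)/def2-SVP in the gas phase on the exo sulfur opposite inner substituent path. A second has a reaction energy of -43.8 kcal/mol in electronic energy between the separate, relaxed molecules of the two sides at ωB97M-V/def2-TZVP//B3LYP-D3(BJ)/def2-SVP in the gas phase on the endo sulfur opposite inner substituent path. A third has a reaction energy of -43.0 kcal/mol in electronic energy between the separate, relaxed molecules of the two sides at ωB97M-V/def2-TZVP//B3LYP-D3(BJ)/def2-SVP in the gas phase on the endo sulfur near inner substituent path. A fourth has a reaction energy of -43.0 kcal/mol in electronic energy between the separate, relaxed molecules of the two sides at ωB97M-V/def2-TZVP//B3LYP-D3(BJ)/def2-SVP in the gas phase on the exo sulfur near inner substituent path.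

Back to the transition states themselves, and to the question of evenness. In rising order of the synchronicity at the transition state: the endo sulfur opposite inner substituent path, 0.85; the endo sulfur near inner substituent path, 0.93, and the exo sulfur opposite inner substituent path, 0.94, about the same; the exo sulfur near inner substituent path, 1.00. Looking at one path bond by bond, C9-C2 and C4-S3 are about equally far along at the transition state of the exo sulfur near inner substituent path. And where along the reaction do these structures stand? The transition state is early in all four paths.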